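Notes on one step, structures as drawn: `COC(=O)O[C@@H:1](C)[C:4](=O)[CH:7]=[N+:8]=[N-:2]>>COC(=O)O[C@@H:1](C)[CH:7]=[C:4]=O.[N:8]#[N:2]`. Begin with what sits around the reacting atoms. C1 is a stereocentre and bears a hydrogen, a methyl group and an oxygen that links it to a methyl carbonate group; its fourth bond goes to C4. C4 is a ketone carbon, with its own carbonyl oxygen, and it stands between C1 and C7. C7 carries one hydrogen and is the diazo carbon: it is double-bonded to N8, and N8 is double-bonded to N2. N8 has the formal positive charge and N2 the formal negative charge, so the reactant is a neutral diazo ketone, one molecule with no ring in it. As drawn, from left to right, this step is a Wolff rearrangement.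

Now the changes between the labelled atoms. One molecule goes in and two come out. Two bonds break and one new bond forms between heavy atoms. C1-C4 breaks and C1-C7 forms, a new carbon-carbon bond, which carries C1 with its hydrogen, methyl group and carbonate oxygen from C4 over to C7. C7-N8 breaks, and N8 and N2 leave as dinitrogen, with a triple bond between them. C4-C7 rises to a double bond. The organic product is a ketene: C4 now bears two double bonds, one to C7 and one to its oxygen, and C7 bears C1 and its hydrogen.

Barriers from the reactant at its lowest located minimum, in electronic energy, in the gas phase, on geometries optimised at B3LYP-D3(BJ)/def2-SVP. At B3LYP-D3(BJ)/def2-SVP this step's barrier is 44.7 kcal/mol, at ωB97M-V/def2-TZVP 36.2 kcal/mol: a move by -8.5 kcal/mol. The 101 steps of its class computed alike show -10.2 kcal/mol in the median for that change, eight of ten between -11.1 kcal/mol and -8.2 kcal/mol: this step lies inside that span. Add the class's median to a barrier at B3LYP-D3(BJ)/def2-SVP: in eight of ten or more of these steps the sum lay within 2.0 kcal/mol of the barrier at ωB97M-V/def2-TZVP; on a next step of the class allow for as much. On this step itself 44.7 kcal/mol with the median added gives 34.5 kcal/mol, 1.7 kcal/mol from the 36.2 kcal/mol at ωB97M-V/def2-TZVP: within that allowance; without the median added the miss is 8.5 kcal/mol; this step is one of the 101 steps counted.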